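In the step `O=[C:1]1[CH2:3][C@@H:9](c2ccccc2F)[CH2:6]1>>O=[C:1]=[CH2:3].Fc1ccccc1[CH:9]=[CH2:6]`, what becomes of the bonds C3-C9, C6-C1, C3-C1 and C9-C6, and what is each molecule on the two sides?

The step drawn here, read from left to right, is a [2+2] cycloreversion of a cyclobutanone to a ketene and an alkene.

C3-C9 breaks and C6-C1 breaks. C3-C1 rises to a double bond, and C9-C6 rises to a double bond. No atom takes a new partner on the product side.

The reactant `O=[C:1]1[CH2:3][CH:9](c2ccccc2F)[CH2:6]1` holds one four-membered ring of carbon atoms. In that ring, C1 is the carbonyl carbon, with its double bond to oxygen. C3 and C6 are methylene carbons, and each is bonded to C1 and to C9. C9 carries one hydrogen and an aryl group: a phenyl ring with a fluorine atom on the ortho carbon.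

The ketene `[CH2:3]=[C:1]=O` takes C1 with its oxygen and C3 with two hydrogens. C1 now stands between oxygen and C3, with a double bond on each side. The alkene `[CH2:6]=[CH:9]c1ccccc1F` takes C9 and C6. Its C9 end carries one hydrogen and the ortho-fluorophenyl group, and its C6 end is a methylene end.

One set of geometries, optimised at B3LYP-D3(BJ)/def2-SVP, serves both levels; the energies are electronic, in the gas phase; each reaction energy is taken between the separate, relaxed molecules of the two sides.

The reaction energy of this step is 22.7 kcal/mol at M06-2X/def2-TZVP, 25.5 kcal/mol at ωB97M-V/def2-TZVP: a shift of +2.8 kcal/mol.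

In this class, with 53 steps counted, the median shift is +2.3 kcal/mol, with eight of ten between +2.0 kcal/mol and +2.7 kcal/mol; this step is among those counted and lies over that span.

For a further step of this class, the reaction energy at ωB97M-V/def2-TZVP is estimated as the one at M06-2X/def2-TZVP plus 2.3 kcal/mol, usually to within 0.4 kcal/mol (how far the span above reaches from its median); it is the shift's spread that the margin measures: how near either level comes to the true value is another matter.

This step by the rule: 22.7 kcal/mol plus 2.3 kcal/mol comes to 25.0 kcal/mol, against 25.5 kcal/mol at ωB97M-V/def2-TZVP; the difference, 0.5 kcal/mol, is outside the margin.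

How often such an estimate holds was counted on some computed cases of the class; for further cases it may hold less often.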